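What barrier and what transition state belong to the step `CC(C)/[CH:8]=[S+:4]/[O-:3].C[C:6](c1ncco1)=[CH2:2]>>CC(C)[C@H:8]1[S:4][O:3][C@@:6](C)(c2ncco2)[CH2:2]1`? The forecaster reasoned that the carbon-sulfur-oxygen array with its formal charge separation should act as the three-atom component and that the double bond of the alkene should act as the two-atom component.

As drawn, from left to right, this step is a 1,3-dipolar cycloaddition of a sulfine (a thiocarbonyl oxide) to an alkene.

Partner A is `CC(C)/[CH:8]=[S+:4]/[O-:3]`, which bears O3, S4 and C8, and partner B is `[CH2:2]=[C:6](C)c1ncco1`, which bears C2 and C6. In partner A, C8 carries the isopropyl group and a hydrogen and is double-bonded to S4. S4 carries the formal positive charge and O3 the formal negative charge. In partner B, C2 is the terminal methylene end, and C6 carries a methyl group and the oxazole ring. Two bonds form, C8-C2 and O3-C6. The product is a five-membered ring that holds S4 and O3 side by side, with C8 bonded to S4, O3 bonded to C6, and C2 bridging C6 and C8. The isopropyl group stays on C8, and the methyl group and the oxazole ring stay on C6. In the drawn product C8-S4 drops to a single bond, and C2-C6 drops to a single bond as well. No formal charge remains there.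

The forecaster judged the sulfine carbon next to the positively charged sulfur to be the electrophilic end of the dipole. It reasoned that the terminal methylene C2 would be the nucleophilic end, since attack there would place developing positive charge on C6. The forecaster expected the methyl group and the oxazole ring to stabilise that charge. It concluded that C8-C2 should be well advanced at the transition state and that O3-C6 should be barely begun. The oxygen was thought to commit only once the carbon-carbon bond had largely organised the geometry. The forecaster guessed one distance for each forming bond on this reasoning. It guessed the height of the barrier from the pairing of a reactive, charge-separated dipole with an activated alkene that has a cation-stabilising end. The forecaster expected the overall look of the transition state to be central, since the carbon-carbon bond should be well developed while the carbon-oxygen bond should still be long.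

The first numbers concern the frontier orbitals of the two separate molecules. Partner A has the HOMO of partner A at -6.7 eV at B3LYP-D3(BJ)/def2-SVP and the LUMO of partner A at -1.9 eV at B3LYP-D3(BJ)/def2-SVP. Partner B has the HOMO of partner B at -6.3 eV at B3LYP-D3(BJ)/def2-SVP and the LUMO of partner B at -1.1 eV at B3LYP-D3(BJ)/def2-SVP. The gap from the HOMO of partner B to the LUMO of partner A at B3LYP-D3(BJ)/def2-SVP, 4.4 eV, is smaller than the gap from the HOMO of partner A to the LUMO of partner B at B3LYP-D3(BJ)/def2-SVP, 5.5 eV.

The path examined is the exo one, and the five reacting atoms form a ring at the transition state. Endo and exo go by the alkene's methyl group here, and not by its aryl group. This saddle point carries a single imaginary frequency of 338i cm-1. The path has a single stage.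

The geometry comes next, beginning with the carbon-carbon contact. The optimised structure shows C8-C2 measuring 2.09 Å at the transition state. The forecast of 2.12 Å for C8-C2 was 0.03 Å too long, which counts as a hit. The contact at the oxygen end shows O3-C6 measuring 2.57 Å. The forecast of 2.60 Å for O3-C6 was 0.03 Å too long, which counts as a hit. The finished ring has C8-C2 measuring 1.55 Å at the product end of the path and O3-C6 measuring 1.43 Å.

Next come the bond orders, and charges are IAO charges and bond orders are Wiberg bond orders in the IAO basis, at B3LYP-D3(BJ)/def2-SVP. The two new bonds stand at a bond order of 0.46 for C8-C2 at the transition state and a bond order of 0.14 for O3-C6. Among the bonds already present, the saddle point has a bond order of 1.28 for C8-S4, a bond order of 1.44 for C2-C6 and a bond order of 1.19 for S4-O3. C8-C2 has made 45% of its change in bond order, and O3-C6 has made 15% of its change in bond order. The two forming bonds have made 30% of their change in bond order on average. The pair of new bonds shows a synchronicity of 0.49 at the transition state. The blind forecast that the transition state would be central does not hold: the saddle point is early. Along the path O3-C6 lags behind C8-C2. Of the stretching of the two forming bonds in the imaginary mode, C8-C2 makes up 87%.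

Turning to the energies, unless something else is named, an energy here is an electronic energy at B3LYP-D3(BJ)/def2-TZVP on geometries from B3LYP-D3(BJ)/def2-SVP in the gas phase, and a barrier is counted from the complex of the two partners. The whole step has a reaction energy of -17.8 kcal/mol in electronic energy between the minima at the two ends of the path at B3LYP-D3(BJ)/def2-TZVP//B3LYP-D3(BJ)/def2-SVP in the gas phase. For the climb to the saddle point, the calculation gives a barrier in electronic energy above the complex of the two partners at B3LYP-D3(BJ)/def2-TZVP//B3LYP-D3(BJ)/def2-SVP in the gas phase that comes to 14.7 kcal/mol. The blind forecast of 17.0 kcal/mol for the barrier in electronic energy above the complex of the two partners at B3LYP-D3(BJ)/def2-TZVP//B3LYP-D3(BJ)/def2-SVP in the gas phase was 2.3 kcal/mol too high. For steps of this kind the more reliable ωB97M-V/def2-TZVP puts the reaction energy about 11 kcal/mol lower than B3LYP-D3(BJ)/def2-TZVP does, which would make it about -29 kcal/mol for this step.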